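`CC(C)[C:2]#[CH:9].C[BH:3]C`

An isopropyl group sits on C2 of the alkyne and a single hydrogen on its terminal carbon C9, while B3 of the borane carries two methyl groups and H3: `CC(C)[C:2]#[CH:9].C[BH:3]C>>CC(C)[C:2](=[CH2:9])[B:3](C)C`. The step drawn here, read from left to right, is a hydroboration of an alkyne by a free monomeric borane, boron and hydrogen adding to one side over four centres. The left side holds two molecules, the alkyne `[CH:9]#[C:2]C(C)C` and dimethylborane `C[BH:3]C`. The right side holds one molecule, the alkenylborane `[CH2:9]=[C:2]([B:3](C)C)C(C)C`. Two bonds are new on the product side: C2-B3, which joins the boron to the carbon bearing the isopropyl group, and C9-H3, on the terminal carbon. One bond is gone, B3-H3, as H3 passes from B3 to C9. C2-C9 is drawn as a triple bond in the alkyne and as a double bond in the product. On the product side C9 is a methylene end, and C2 bears the isopropyl group, the dimethylboryl group and C9, with no hydrogen of its own. The geometries come from B3LYP-D3(BJ)/def2-SVP and stay the same at both levels; the comparison is of electronic energies in the gas phase; reaction energies are differences between the separate, relaxed molecules of the two sides. For this step the calculation gives a reaction energy of -43.5 kcal/mol at B3LYP/def2-SVP and of -50.3 kcal/mol at B3LYP-D3(BJ)/def2-SVP: the reaction energy shifts by -6.8 kcal/mol. Over 104 counted steps of this class, the shift has its median at -5.3 kcal/mol; -8.0 kcal/mol to -4.2 kcal/mol holds eight of ten; this step is among those counted and lies inside that span. For a further step in this class, the class's rule gives that step's reaction energy at B3LYP-D3(BJ)/def2-SVP as the one at B3LYP/def2-SVP less 5.3 kcal/mol, usually to within 2.7 kcal/mol (how far that span reaches from its median); such a margin covers the move from one level to the other and says nothing of the error left at the second. Worked on this step, -43.5 kcal/mol less 5.3 kcal/mol makes -48.8 kcal/mol; the calculation at B3LYP-D3(BJ)/def2-SVP has -50.3 kcal/mol, 1.5 kcal/mol away, inside the margin.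

How often such an estimate holds was counted on some computed cases of the class; for further cases it may hold less often.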